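Each reacting carbon of `[H]/N=[CH:4]\C.[H]/N=[C:9](/C)[N:3](N)N>>[H]/N=[C:9](C)\[C:4](C)=N\[H].N[NH:3]N` bears a methyl group and a double bond to a nitrogen that carries one hydrogen. This step is classed by the bonds that change in it: a carbon-carbon bond forms, a hydrogen-nitrogen bond forms, a carbon-hydrogen bond breaks and a carbon-nitrogen bond breaks; the other members are steps that start from two molecules, taken from a public data set and computed anew, that share this pattern. In the steps of one class the same bonds change and the same ones share an atom; the members have at most 10 non-hydrogen atoms. The third substituent on each carbon differs. In `[H]/N=[CH:4]\C`, C4 bears the hydrogen H4; in `[H]/N=[C:9](/C)[N:3](N)N`, C9 bears N3, the central atom of a chain of three nitrogens, with an amino group on either side. Each amino group carries two hydrogens and N3 carries none, so N3 is bonded to one carbon and two nitrogens. Both molecules are neutral and open-chain as drawn. Four bonds change. C4-H4 breaks and N3-H4 forms, which moves H4 from carbon to nitrogen. N3-C9 breaks and C9-C4 forms, which replaces N3 on C9 by C4. The atoms C4, H4, N3 and C9 form a ring of four atoms at the saddle point. New in `[H]/N=[C:9](C)\[C:4](C)=N\[H]` is the C9-C4 bond, which links the two imine carbons directly; `N[NH:3]N` carries the former H4 on N3, between its two amino groups. Counted from the separated molecules: electronic energies, gas phase, geometries from B3LYP-D3(BJ)/def2-SVP throughout. Between B3LYP-D3(BJ)/def2-SVP and ωB97M-V/def2-TZVP this step's barrier moves by +4.3 kcal/mol: from 65.8 kcal/mol to 70.1 kcal/mol. In its class, 130 steps computed alike, the same change comes to +4.6 kcal/mol in the median and to between +3.1 kcal/mol and +6.4 kcal/mol in eight of ten: this step lies inside that span. What carries over to a next step computed alike is the barrier at B3LYP-D3(BJ)/def2-SVP plus the class's median, with an allowance of 1.8 kcal/mol, as an estimate of the barrier at ωB97M-V/def2-TZVP: it held in eight of ten or more of these steps. Taken as it is, this step's barrier at B3LYP-D3(BJ)/def2-SVP misses the one at ωB97M-V/def2-TZVP by 4.3 kcal/mol; the sum with the median, 70.4 kcal/mol, is 0.3 kcal/mol off, within the allowance. The 130 steps counted include this step.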